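`C[C:2](C)=[CH:7][C:3](=[O:6])[NH:8]C`

N8-C2 and N8-C3 are the bonds to be made and broken in `C[C:2](C)=[CH:7][C:3](=[O:6])[NH:8]C>>C[C:2](C)([CH:7]=[C:3]=[O:6])[NH:8]C`. Steps of two public data sets, computed anew, with the same pattern of forming, breaking and order-changing bonds between the same elements make up its class.

The reactant, `C[NH:8][C:3](=[O:6])[CH:7]=[C:2](C)C`, is a secondary amide with a carbon-carbon double bond on its acyl side. Its carbonyl carbon C3 bears O6, the nitrogen N8 and the alkene carbon C7. C7 carries one hydrogen and is joined by a double bond to C2, the other alkene carbon, which bears two methyl groups and no hydrogen. N8 bears one hydrogen and one methyl group, and both stay on N8 through the step. Reactant and product are isomers: no atom enters or leaves, and neither structure as drawn holds a ring or a formal charge.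

N8-C3 breaks and N8-C2 forms, so the nitrogen passes from the carbonyl carbon to the alkene carbon with the two methyl groups. C2-C7 drops to a single bond. C3-C7 rises to a double bond. O6 is drawn on C3 by a double bond on both sides of the arrow. No hydrogen changes its atom in this step. At the saddle point, four of the five labelled atoms form a ring, namely N8, C2, C7 and C3, and O6 lies outside that ring.

The product, `C[NH:8][C:2](C)(C)[CH:7]=[C:3]=[O:6]`, is a ketene: C3 now bears no nitrogen and holds C7 and O6 by two double bonds, while C2 is a saturated carbon carrying the nitrogen of a secondary amine.

On geometries from B3LYP-D3(BJ)/def2-SVP throughout: electronic energies in the gas phase, with barriers from the minimum at the reactant end of the path. 57.6 kcal/mol at B3LYP/def2-SVP, 56.1 kcal/mol at B3LYP-D3(BJ)/def2-SVP: this step's barrier moves by -1.5 kcal/mol between the two. Of its class 181 steps are computed alike: for them that move has a median of -0.4 kcal/mol, and eight of ten lie between -1.1 kcal/mol and +0.1 kcal/mol: this step lies under the lower end of that span. The class's median move, -0.4 kcal/mol, is small: what counts on a next step of this class computed alike is the allowance: the barrier at B3LYP/def2-SVP with the median added came within 0.7 kcal/mol of the barrier at B3LYP-D3(BJ)/def2-SVP in eight of ten or more of these steps. This step's own sum, 57.2 kcal/mol, misses its barrier at B3LYP-D3(BJ)/def2-SVP by 1.1 kcal/mol: more than the allowance; with nothing added the two barriers lie 1.5 kcal/mol apart; this step is itself among the 181 steps counted.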